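`C=C[C:1](C(=O)OC)=[N+:4]=[N-:5].C[C:8]#[C:6]Br`

Two bonds have to be made, C1-C6 and N5-C8, and none has to be broken outright: `C=C[C:1](C(=O)OC)=[N+:4]=[N-:5].C[C:8]#[C:6]Br>>C=C[C@@:1]1(C(=O)OC)[N:4]=[N:5][C:8](C)=[C:6]1Br`.

As drawn, from left to right, this step is a 1,3-dipolar cycloaddition of a diazo compound to an alkyne.

The diazo compound is `C=C[C:1](C(=O)OC)=[N+:4]=[N-:5]`. C1 carries a vinyl group and a methyl ester group and is double-bonded to N4, which has the formal plus charge; the end nitrogen N5 has the formal minus charge. The alkyne is `C[C:8]#[C:6]Br`: C6 carries the bromine, C8 the methyl group, and a triple bond joins the two. The product side holds one neutral molecule, `C=C[C@@:1]1(C(=O)OC)[N:4]=[N:5][C:8](C)=[C:6]1Br`, a five-membered ring running C1, N4, N5, C8, C6 and back to C1. The new C1-C6 bond ties the carbon with the vinyl and ester groups to the bromine-bearing carbon. The new N5-C8 bond ties the end nitrogen to the methyl-bearing carbon. C1-N4 drops to a single bond. C6-C8 drops to a double bond. N4 and N5 are joined by a double bond in the ring and carry no formal charge. C1 is drawn as a stereocentre, with one configuration given.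

The energies are electronic, in the gas phase; the two levels differ in how the energy is computed, not in the structures: the geometries are those of B3LYP-D3(BJ)/def2-SVP; reaction energies are differences between the separate, relaxed molecules of the two sides.

For this step the calculation gives a reaction energy of -43.3 kcal/mol at B3LYP-D3(BJ)/def2-SVP and of -47.4 kcal/mol at ωB97M-V/def2-TZVP: a shift of -4.1 kcal/mol.

For this class (479 counted steps), the shift has its median at -2.4 kcal/mol; -4.2 kcal/mol to -0.6 kcal/mol holds eight of ten; among those counted, this step lies inside that span.

On a further step of the class, its reaction energy at B3LYP-D3(BJ)/def2-SVP less 2.4 kcal/mol stands for the one at ωB97M-V/def2-TZVP, with a margin of 1.8 kcal/mol (how far that span reaches from its median); that margin is on the change of level alone.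

Worked on this step, -43.3 kcal/mol less 2.4 kcal/mol makes -45.7 kcal/mol; the value computed at ωB97M-V/def2-TZVP is -47.4 kcal/mol, 1.7 kcal/mol away, inside the margin.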